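`COC[C:4](C)=[CH2:2].FC(F)(F)[C:7](=[O:8])[O:9][OH:3]`

On the alkene side, C4 carries a methyl group and a methoxymethyl arm, and C2 is a bare methylene end joined to C4 by the double bond. On the peracid side, O3 bears H3 and is bonded to O9. O9 sits on the carbonyl carbon C7, and C7 also holds the carbonyl oxygen O8 and a trifluoromethyl group. The reaction as drawn is `COC[C:4](C)=[CH2:2].FC(F)(F)[C:7](=[O:8])[O:9][OH:3]>>COC[C@@:4]1(C)[CH2:2][O:3]1.FC(F)(F)[C:7]([OH:8])=[O:9]`. As drawn, from left to right, this step is an epoxidation of an alkene by a peracid (the Prilezhaev reaction). C2-O3, C4-O3 and H3-O8 form, while O3-H3 and O3-O9 break. Four of these five bonds meet at O3.

From these structures the forecaster reasoned that the trifluoromethyl group would make O3 strongly electrophilic, and it concluded that the barrier should be low. The forecaster expected the oxygen transfer to the alkene to lead, with C4-O3 changing before O3-O9. It reasoned that the two substituents on C4 would stabilise a partial positive charge there. The forecaster expected a strongly exothermic step from two strong carbon-oxygen bonds gained for one weak oxygen-oxygen bond, and it concluded that the transition state would be early. The forecaster assumed one transition state with no intermediate between, and it inferred that the path would run in one stage.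

The setting, unless another is named: electronic energy, B3LYP-D3(BJ)/def2-SVP, the gas phase, with a barrier measured from the complex of the two partners. By bond order is meant the Wiberg bond order in the IAO basis.

Where does the transition state lie? The transition state comes at 26% of the stretch of the path in which the bonds change. The atom to watch is O3, and the point at 25% of the stretch of the path in which the bonds change has an electronic energy at B3LYP-D3(BJ)/def2-SVP in the gas phase of 12.1 kcal/mol above the complex of the two partners, with 2.19 Å for C2-O3 (bond order 0.25), 2.23 Å for C4-O3 (0.19), 1.77 Å for H3-O8 (0.10), 0.99 Å for O3-H3 (0.76), 1.76 Å for O3-O9 (0.59). C2-O3 is further along than O3-H3 at the transition state.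

How high is the climb? The calculation returns a barrier that comes to 20.1 kcal/mol in electronic energy above the complex of the two partners at ωB97M-V/def2-TZVP//B3LYP-D3(BJ)/def2-SVP in the gas phase. Next to it stands a barrier that comes to 12.1 kcal/mol in electronic energy above the complex of the two partners at B3LYP-D3(BJ)/def2-SVP in the gas phase. The blind forecast of 10.0 kcal/mol for the barrier in electronic energy above the complex of the two partners at B3LYP-D3(BJ)/def2-SVP in the gas phase came out 2.1 kcal/mol too low. The blind forecast that the transition state would be early holds: the several forming and breaking bonds have made 21% of their change in bond order at the transition state, on average: by that measure (under 40% early, over 60% late) it is early; where it lies on the way, in per cent of the stretch, is another measure.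

Do the bonds change together or one after the other? Along the path O3-H3 lags behind O3-O9, and along the path H3-O8 lags behind C4-O3. As for C4-O3 and O3-O9, the blind forecast that C4-O3 would change before O3-O9 along the path has the numbers leaning against it: the bond orders put O3-O9 ahead, though the lead is not wide enough on every measure for a firm call. At H3, along the path H3-O8 and O3-H3 change together. For these two bonds, H3-O8 reaches half of its change at 89% of the stretch of the path in which the bonds change, and O3-H3 reaches half of its change at 90% of that stretch. Regarding the overall course, the blind forecast that the path would run in one stage holds: along the path the bonds change in one stage.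

The bonds at H3 are the ones to read next, and the point at 98% of the stretch of the path in which the bonds change has an electronic energy at B3LYP-D3(BJ)/def2-SVP in the gas phase of 38.6 kcal/mol below the complex of the two partners, with 1.46 Å for C2-O3 (bond order 0.91), 1.57 Å for C4-O3 (0.81), 1.15 Å for H3-O8 (0.61), 1.51 Å for O3-H3 (0.24), 2.42 Å for O3-O9 (0.01). The point at 98% of that stretch is not the path's end: its energy stands 23.3 kcal/mol above the minimum at the product end of the path. The step has a reaction energy of -61.9 kcal/mol in electronic energy between the minima at the two ends of the path at B3LYP-D3(BJ)/def2-SVP in the gas phase.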